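`C[N:2]1[C:9](=[O:8])[C:7](=O)[C:6](Cl)=[C:5]1c1ccccc1Cl`

The first thing the forecaster pictured was a five-membered ring dione with the carbonyl carbon C9 between the ring nitrogen N2 and the second carbonyl carbon C7. The step as drawn is `C[N:2]1[C:9](=[O:8])[C:7](=O)[C:6](Cl)=[C:5]1c1ccccc1Cl>>C/[N:2]=[C:5](\c1ccccc1Cl)[C:6](Cl)=[C:7]=O.[C-:9]#[O+:8]`. As drawn, from left to right, this step is a loss of carbon monoxide from a pyrrole-2,3-dione to an imidoylketene. Read off the structures, N2-C9 and C9-C7 break, so C9 leaves the ring with O8 as carbon monoxide. C9-O8 rises to a triple bond, and the four remaining ring atoms open into a chain: N2-C5 rises to a double bond, C6-C5 drops to a single bond and C7-C6 rises to a double bond, with an imine at one end and a ketene at the other.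

The forecaster reasoned that C9-C7 would be weak and polarized because it joins two adjacent carbonyl carbons. It expected the developing ketene at C7 to gain from conjugation with the C6-C5 alkene and with the chlorine on C6. The forecaster concluded that C9-C7 would be stretched a great deal at the transition state. N2-C9 was thought to be the tougher bond, an amide bond with lone-pair donation from nitrogen. The forecaster reasoned that this lone pair could be redirected into N2-C5 only once the ring had opened, so N2-C9 should stretch by a smaller amount. The forecaster reasoned that the stability of carbon monoxide would help to drive the step. It argued that the lost amide donation and a sigma bond broken with scant new pi-bonding would keep the barrier up. The forecaster judged that a transition state with one bond largely broken and the other only beginning to stretch would be central on the overall path.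

For the energies that follow, barriers are counted from the minimum at the reactant end of the path; unless something else is named they are given in free energy (low modes after Grimme, 1 M), in the gas phase, at ωB97M-V/def2-TZVP//B3LYP-D3(BJ)/def2-SVP. The calculation gives a barrier in free energy (low modes after Grimme, 1 M) above the minimum at the reactant end of the path at ωB97M-V/def2-TZVP//B3LYP-D3(BJ)/def2-SVP in the gas phase that comes to 42.5 kcal/mol. The blind forecast of 32.0 kcal/mol for the barrier in free energy (low modes after Grimme, 1 M) above the minimum at the reactant end of the path at ωB97M-V/def2-TZVP//B3LYP-D3(BJ)/def2-SVP in the gas phase lies 10.5 kcal/mol under the calculated value. The step as a whole carries a reaction energy of 26.7 kcal/mol in free energy (low modes after Grimme, 1 M) between the minima at the two ends of the path at ωB97M-V/def2-TZVP//B3LYP-D3(BJ)/def2-SVP in the gas phase.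

The geometry comes next, with the bond from the ring nitrogen to the departing carbon. The optimised structures have N2-C9 at 1.39 Å at the reactant end of the path and N2-C9 at 2.16 Å at the transition state. The forecast of 1.60 Å for N2-C9 is 0.56 Å shorter than the calculated value. Between the two carbonyl carbons, the computed path has C9-C7 at 1.57 Å at the reactant end of the path and C9-C7 at 2.32 Å at the transition state. The forecast of 2.20 Å for C9-C7 is 0.12 Å shorter than the calculated value and counts as a hit.

Lengths give one view of the saddle point, and the electron distribution gives another. In what follows, by bond order is meant the Wiberg bond order in the IAO basis, by charge the IAO charge, at B3LYP-D3(BJ)/def2-SVP. The bond order of N2-C9 at the transition state, 0.27, is larger than that of C9-C7, 0.20. The chain that remains shows a bond order of 1.73 for N2-C5 at the transition state, a bond order of 1.49 for C7-C6 and a bond order of 1.11 for C6-C5. The departing unit has a bond order of 2.36 for C9-O8. Three atoms of the ring can be followed by their charges. The departing carbon carries 0.38 e on C9 at the reactant end of the path and 0.18 e on C9 at the transition state. The ketene carbon carries 0.30 e on C7 at the reactant end of the path and 0.43 e on C7 at the transition state. The ring nitrogen carries -0.16 e on N2 at the reactant end of the path and -0.23 e on N2 at the transition state.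

How far along the path does the saddle point stand? N2-C9 has made 78% of its change in bond order, and C9-C7 has made 76% of its change in bond order. On average the two breaking bonds stand at 77% of their change in bond order, with a synchronicity of 0.99 at the transition state. Along the path the bonds change in one stage. The blind forecast that the transition state would be central does not hold: this is a late transition state.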